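`C=[C:2](O)[O:6]/[N:5]=C\N`

C2 carries a hydroxyl group and a methylene end and is joined through O6 to N5: which bonds change in `C=[C:2](O)[O:6]/[N:5]=C\N>>C=[C:2](O)/[N+:5](=C/N)[O-:6]`, and what is the barrier of this step?

The steps of one class all share one pattern of changing bonds between the same elements; in this step a carbon-nitrogen bond forms and a carbon-oxygen bond breaks; the members are steps that start from one molecule, taken from two public data sets and computed anew. Of a structure only the changing bonds, and which of them have an atom in common, decide on membership; 10 non-hydrogen atoms is the largest member's size.

The reactant is an open-chain molecule. C2 is a carbon of a double bond whose other end is the methylene group, and it bears the hydroxyl group and O6. O6 has two single bonds, one to C2 and one to N5. N5 is a neutral nitrogen with a double bond to a carbon that bears one hydrogen and an amino group. No atom of the reactant carries a formal charge. The two changing bonds have C2 in common, and in the reactant O6 is the one atom between C2 and N5. C2-O6 breaks, which leaves O6 bonded to N5 alone. C2-N5 forms, which gives N5 a third neighbour. The product has this new bond as its new feature: C2 now bears N5 where it bore O6, N5 bears a formal positive charge, and O6 is a terminal oxygen with a formal negative charge.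

One level throughout, B3LYP-D3(BJ)/def2-SVP, geometries and harmonic frequencies included; 298.15 K, an ideal gas at 1 atm; in this class one molecule passes through the saddle point; each barrier is taken from the minimum at the reactant end of the path. To reach a free energy of activation the electronic barrier is corrected for zero-point energy, for thermal enthalpy and, through minus the temperature times its change, for entropy. In free energy the barrier of this step reads 65.8 kcal/mol, in electronic energy 66.3 kcal/mol: they differ by the correction, -0.5 kcal/mol. The class is counted over 111 steps: their median correction is -1.6 kcal/mol, and four in five of them fall between -2.4 kcal/mol and -0.5 kcal/mol; the step told here lies at the upper end of that range. On a further step of the class take 1.6 kcal/mol off the electronic barrier and keep a margin of 1.1 kcal/mol: that held in at least four of five counted steps. Checked on this step itself: 64.7 kcal/mol from the rule, 65.8 kcal/mol from the calculation, a distance of 1.1 kcal/mol, inside the margin.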